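The acetyl(methyl)amino member: `CC(=O)N(C)[C:3]1=[C:6](Cl)[C:4](=[O:7])[C:2](=[O:8])[O:1]1>>CC(=O)N(C)[C:3]([C:6](Cl)=[C:4]=[O:7])=[O:1].[C-:2]#[O+:8]`

The 4-fluorophenyl member: `Fc1ccc([C:3]2=[C:6](Cl)[C:4](=[O:7])[C:2](=[O:8])[O:1]2)cc1>>[O+:8]#[C-:2].Fc1ccc([C:3](=[O:1])[C:6](Cl)=[C:4]=[O:7])cc1`

One class holds both reactions shown: taken from left to right as drawn, either one is a loss of carbon monoxide from a furan-2,3-dione to an alpha-oxoketene.

Same thing in both reactions: one molecule on the left-hand side, two on the right-hand side. The left-hand molecule is a five-membered ring of O1, C2, C4, C6 and C3, with a double bond between C3 and C6, chlorine on C6, O7 on C4 and O8 on C2. On the right-hand side stand carbon monoxide, made of C2 and O8, and an alpha-oxoketene: O7, C4 and C6 in a row, chlorine on C6, and C6 bonded to C3, now a carbonyl carbon with O1. Two bonds are gone on the right-hand side: O1-C2 and C2-C4 both break. O1-C3 rises to a double bond. C4-C6 rises to a double bond. C6-C3 drops to a single bond. C2-O8, drawn double in the ring, is the triple bond of carbon monoxide.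

The one change between the members is the group on C3. In the acetyl(methyl)amino member a nitrogen is bonded to C3, and that nitrogen bears a methyl group and an acetyl group. In the 4-fluorophenyl member a benzene ring is bonded to C3, with fluorine at the opposite ring position. On both sides the group sits on C3, itself an atom whose bonds change and next to O1, one end of the broken O1-C2 bond.

The four numbers rest on the structures optimised in the gas phase; right-hand side less left-hand side, taken between the separate, relaxed molecules of the two sides: that is either member's reaction energy; the reaction energies compared are electronic ones, from the single level B3LYP-D3(BJ)/def2-SVP; which member has the lower, that is the more negative, reaction energy is said only for differences above 1.0 kcal/mol.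

In the gas phase, 21.4 kcal/mol is computed as the reaction energy of the acetyl(methyl)amino member, 29.0 kcal/mol as that of the 4-fluorophenyl member, so that the acetyl(methyl)amino member lies 7.6 kcal/mol lower.

The acetyl(methyl)amino member has a reaction energy of 24.3 kcal/mol in a conductor-like polarizable continuum model of acetonitrile, the 4-fluorophenyl member one of 31.2 kcal/mol: the acetyl(methyl)amino member is lower in reaction energy by 6.9 kcal/mol.

The 4-fluorophenyl member's reaction energy less the acetyl(methyl)amino member's equals the energy of an exchange on paper, in which the 4-fluorophenyl member's reaction runs forwards and the acetyl(methyl)amino member's backwards.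

The acetyl(methyl)amino member's reaction energy shifts by +2.9 kcal/mol between the gas phase and the conductor-like model of acetonitrile; the 4-fluorophenyl member's shifts by +2.2 kcal/mol; the difference reads +7.6 kcal/mol in the gas phase and +6.9 kcal/mol in the conductor-like model of acetonitrile and so changes by 0.7 kcal/mol.

Within the class (341 counted pairs from 235 reactions), this change of medium shifts a reaction energy by 1.7 kcal/mol and the difference within a pair by 0.4 kcal/mol, median sizes; in eight pairs out of ten the difference changes by at most 1.0 kcal/mol; a lower member is named in the gas phase in 196 pairs; in the conductor-like model of acetonitrile that member stays lower in 185, gives way in 1, and the call is too close in 10; this pair is part of that count.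

On a further pair from this class, the difference in the conductor-like model of acetonitrile can be put equal to the one in the gas phase, a rule that is off by 1.0 kcal/mol or less eight times out of ten; of the 196 ranked pairs the ranking survives in 185; the 0.4 kcal/mol of a difference compares with 1.7 kcal/mol for a reaction energy on its own: at least double; the 1.0 kcal/mol reflects how the differences scatter, not how accurate the continuum model is.

Held against that rule, this pair's difference changes by 0.7 kcal/mol, within the rule's 1.0 kcal/mol; in the gas phase as in the conductor-like model of acetonitrile, the lower reaction energy belongs to the acetyl(methyl)amino member.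

How often such an estimate holds was counted on some computed cases of the class; for further cases it may hold less often.

With the geometries unchanged, a better level, ωB97M-V/def2-TZVP, gives gas-phase reaction energies of +13.4 kcal/mol for the acetyl(methyl)amino member and +20.5 kcal/mol for the 4-fluorophenyl member.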